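What does each atom do in this step, and what barrier belongs to it?

Start with the groups that sit on the reacting atoms, reading them from the reaction as drawn: `CC(=O)[N-:9][N+:1](C)=[CH2:6].Br[C:2]#[CH:8]>>CC(=O)[N:9]1[N:1](C)[CH2:6][C:2](Br)=[CH:8]1`. The step drawn here, read from left to right, is a 1,3-dipolar cycloaddition of an azomethine imine to an alkyne.

The first molecule, `CC(=O)[N-:9][N+:1](C)=[CH2:6]`, has a chain of three reacting atoms: C6, N1 and N9. C6 is a methylene end, with two hydrogens beyond its double bond to N1. N1 carries the formal positive charge and a methyl group. N9 carries the formal negative charge and an acetyl group, so a carbonyl carbon stands right next to N9. The second molecule, `Br[C:2]#[CH:8]`, is an alkyne of two carbons. C2 bears the bromine atom, C8 bears a hydrogen, and a triple bond joins them.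

Now pair the ends of the two molecules. C6 meets C2, the carbon that holds the bromine, and the new bond C6-C2 forms. N9 meets C8, the carbon that holds the hydrogen, and the new bond N9-C8 forms. Of the bonds already there, C6-N1 drops to a single bond and C2-C8 drops to a double bond. Every atom of both molecules is still present, and the formal charges on N1 and N9 are gone as drawn. The product, `CC(=O)[N:9]1[N:1](C)[CH2:6][C:2](Br)=[CH:8]1`, holds a new five-membered ring of three carbons and two nitrogens, with the bromine on the ring double bond and a methyl and an acetyl group on the two ring nitrogens.

Gas phase, electronic energies, barriers from the separated molecules; the geometries come from B3LYP-D3(BJ)/def2-SVP. This step's barrier reads 7.2 kcal/mol at B3LYP-D3(BJ)/def2-SVP and 12.1 kcal/mol at ωB97M-V/def2-TZVP, a move by +4.9 kcal/mol. Its class, 53 steps computed alike, has a median of +4.9 kcal/mol for that change, with eight of ten from +4.2 kcal/mol to +6.0 kcal/mol: this step lies inside that span. In eight of ten or more of these steps the class's median, added to the barrier at B3LYP-D3(BJ)/def2-SVP, gave the barrier at ωB97M-V/def2-TZVP to within 1.1 kcal/mol: on a next step of the class computed alike allow for that much. For this step too the sum came within the allowance: 12.1 kcal/mol, 0.0 kcal/mol from its barrier at ωB97M-V/def2-TZVP; with nothing added the two barriers lie 4.9 kcal/mol apart; this step is itself among the 53 steps counted.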